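The first thought on seeing these structures went to the pyridone as a shuttle between two sites of the substrate: `CC(C)(C)O[C@:10](Oc1ccccc1)([N@@H+:1](CC1CC1)[C@@H]1C(c2ccccc2)=C[C@H]2CC[C@@H]1C2)[O-:7].c1ccc[c:4]([nH:3]1)=[O:2]>>[C@H]1(C(c2ccccc2)=C[C@H]2CC[C@@H]1C2)[N:1]([C@@:10](OC(C)(C)C)([OH:7])Oc1ccccc1)CC1CC1.c1[n:3][c:4]([OH:2])ccc1`. The drawing shows a proton relay through 2-pyridone which converts a zwitterionic tetrahedral adduct into the neutral form.

The substrate has C10 bonded to N1, O7, a tert-butoxy oxygen and a phenoxy oxygen. N1 bears H1 and a formal positive charge, and O7 bears a formal negative charge. The pyridone carries H3 on N3 and O2 on C4. Two bonds form, O7-H3 and H1-O2, and two break, N1-H1 and N3-H3. In the products O7 bears the former H3 and O2 bears the former H1, and neither product bears a formal charge.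

The forecaster reasoned that a zwitterion with a bare alkoxide beside an ammonium centre should lie very high in energy in the gas phase. It expected collapse to the neutral products to be strongly downhill, even with a tautomerisation cost for the pyridone. The forecaster inferred that this driving force should hold down the electronic barrier. It also reasoned that zero-point loss of the moving hydrogens could reduce the barrier further in free energy.

For the geometry, the forecaster judged the alkoxide on C10 to be the strongest base present. It thought the ring hydrogen H3 fairly acidic. It expected H3 to sit largely on O7 in the transition state, with the O7-H3 bond only slightly longer than a normal hydroxyl bond. The forecaster reasoned that O2 should become strongly basic only once the ring had lost H3 and taken on pyridonate character. It pictured H1 closer to N1 in the transition structure, with H1-O2 a long contact.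

The neural network potential OrbMol v2 yielded the structures and energies. Energies are gas-phase free energy (298 K and 1 atm, low modes treated after Grimme), measured from the minimum on the reactant side; at the reactant end the molecules lie together as one complex. The balance of the step comes to a reaction energy of 3.9 kcal/mol from the first minimum to the last, the products lying together as one complex. At this level and between these complexes the step is uphill, so the guess of a strongly downhill collapse did not hold. Reaching the transition state costs a barrier of 7.2 kcal/mol. The blind guess of 3.5 kcal/mol for the barrier turned out 3.7 kcal/mol too low. The start is one located arrangement of the partners, in one conformer, which need not be the lowest.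

The geometry comes next, beginning with the two bonds that break. The reactant has an N1-H1 distance of 1.03 Å at the reactant end of the path and N3-H3 at 1.04 Å in the path's first minimum. N1-H1 in the transition structure, 1.22 Å, is shorter than N3-H3, 1.56 Å. For the electronic side of the same structure, the bond orders are Wiberg values, taken from GFN2-xTB. The transition state shows N1-H1 with a bond order of 0.52 in the transition structure and N3-H3 with a bond order of 0.17. Around these hydrogens it also shows C10-O7 with a bond order of 1.07, N1-C10 with a bond order of 0.88 and O2-C4 with a bond order of 1.29.

The next bond to examine is the one at O7. The product has an O7-H3 length of 0.99 Å at the product end of the path. The optimised transition state has O7-H3 with a bond order of 0.68 at the saddle and O7-H3 at 1.04 Å in the transition structure. The guess of 1.12 Å for O7-H3 lay 0.08 Å too long.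

The remaining bond is the one at O2. The product has H1-O2 measuring 0.99 Å at the product end of the path. The transition state shows H1-O2 with a bond order of 0.36 at the transition state and H1-O2 at 1.30 Å in the transition state. The guess of 1.50 Å for H1-O2 turned out 0.20 Å too long. The potential approximates ωB97M-V in def2-TZVPD. The energy of the saddle point was lowered by three tenths of a kcal/mol, to agree with DFT on similar steps.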